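Question: how high is the barrier of the step `c1n[cH:7][n:9][n:1][cH:3]1.CCO[C:6]#[CH:8]>>CCO[c:6]1[cH:7]nc[cH:3][cH:8]1.[N:1]#[N:9]`, and what does that one word stand for?

The ethoxy group sits on C6 of the alkyne `[CH:8]#[C:6]OCC`, and C8, the other alkyne carbon, carries a hydrogen. In the ring `c1[cH:3][n:1][n:9][cH:7]n1`, C3 and C7 each carry a hydrogen; C3 is bonded to N1, C7 is bonded to N9, and N1 and N9 are bonded to each other. This ring has six atoms, three of them nitrogen. As drawn, C3-C8 and C7-C6 form, C3-N1 and N9-C7 break, and the products are `N#N` and the ring `CCO[c:6]1[cH:8][cH:3]cn[cH:7]1`, with the ethoxy group still on C6. Do these changes belong to one kinetic step, and does anything stop on the way?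

As drawn, from left to right, this step is a Diels-Alder reaction of a triazine or pyridazine with an alkyne in which dinitrogen leaves in the same kinetic step. From the saddle point the path followed at this level leads down to the aromatic ring and dinitrogen and passes the bicyclic adduct's geometry without stopping at a minimum.

How high is the saddle point, and how does its height depend on the kind of energy, the level and the medium? Throughout, what follows is electronic energy at ωB97M-V/def2-TZVP on geometries from B3LYP-D3(BJ)/def2-SVP in the gas phase, with each barrier counted from the separated molecules, wherever nothing else is named. On this footing the step has a barrier of 23.0 kcal/mol in electronic energy above the separated molecules at ωB97M-V/def2-TZVP//B3LYP-D3(BJ)/def2-SVP in the gas phase.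

Zero-point energy comes in next, with a barrier of 23.7 kcal/mol in electronic energy with zero-point energy above the separated molecules at ωB97M-V/def2-TZVP//B3LYP-D3(BJ)/def2-SVP in the gas phase. At B3LYP-D3(BJ)/def2-SVP in the gas phase, electronic energy with zero-point energy in place of electronic energy moves the barrier, counted from the separated molecules, by 0.7 kcal/mol: the two values count as about the same. Enthalpy is the next kind, with a barrier of 23.2 kcal/mol in enthalpy above the separated molecules at ωB97M-V/def2-TZVP//B3LYP-D3(BJ)/def2-SVP in the gas phase. At B3LYP-D3(BJ)/def2-SVP in the gas phase, enthalpy in place of electronic energy moves the barrier, counted from the separated molecules, by 0.2 kcal/mol: the two values count as about the same.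

The free energy of activation is the free-energy difference between the saddle point and the starting molecules in their standard state, the quantity that enters the rate constant of transition-state theory. The first free-energy figure is a barrier of 36.3 kcal/mol in free energy (harmonic, 1 atm) above the separated molecules at ωB97M-V/def2-TZVP//B3LYP-D3(BJ)/def2-SVP in the gas phase. At B3LYP-D3(BJ)/def2-SVP in the gas phase, free energy (harmonic, 1 atm) in place of electronic energy raises the barrier, counted from the separated molecules, by 13.3 kcal/mol. The low modes get their own treatment in a barrier of 36.9 kcal/mol in free energy (low modes after Grimme, 1 atm) above the separated molecules at ωB97M-V/def2-TZVP//B3LYP-D3(BJ)/def2-SVP in the gas phase. The standard state comes in with a barrier of 34.4 kcal/mol in free energy (harmonic, 1 M) above the separated molecules at ωB97M-V/def2-TZVP//B3LYP-D3(BJ)/def2-SVP in the gas phase. Both changes at once yield a barrier of 35.0 kcal/mol in free energy (low modes after Grimme, 1 M) above the separated molecules at ωB97M-V/def2-TZVP//B3LYP-D3(BJ)/def2-SVP in the gas phase.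

Now the geometries stay and the method changes: the barrier in electronic energy above the separated molecules in the gas phase, always with the saddle point and the minima on both sides as optimised at B3LYP-D3(BJ)/def2-SVP, comes to 19.5 kcal/mol at B3LYP-D3(BJ)/def2-SVP, 25.4 kcal/mol at B3LYP/6-31G(d), 18.2 kcal/mol at B3LYP-D3(BJ)/6-31G(d), 26.0 kcal/mol at ωB97X-D/def2-TZVP and 23.0 kcal/mol at ωB97M-V/def2-TZVP. Pair by pair, going from B3LYP-D3(BJ)/def2-SVP to B3LYP/6-31G(d)//B3LYP-D3(BJ)/def2-SVP, in electronic energy in the gas phase, raises the barrier, counted from the separated molecules, by 5.9 kcal/mol, while going from B3LYP-D3(BJ)/def2-SVP to B3LYP-D3(BJ)/6-31G(d)//B3LYP-D3(BJ)/def2-SVP, in electronic energy in the gas phase, lowers the barrier, counted from the separated molecules, by 1.3 kcal/mol. Going from B3LYP-D3(BJ)/def2-SVP to ωB97X-D/def2-TZVP//B3LYP-D3(BJ)/def2-SVP, in electronic energy in the gas phase, raises the barrier, counted from the separated molecules, by 6.5 kcal/mol.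

Last comes the medium. The barrier, counted from the separated molecules, rises by 1.8 kcal/mol on the way from the gas phase into the SMD (solvation model based on density) continuum model of acetonitrile, at B3LYP-D3(BJ)/def2-SVP, in electronic energy. The barrier, counted from the separated molecules, rises by 1.8 kcal/mol on the way from the gas phase into the SMD (solvation model based on density) continuum model of toluene, at B3LYP-D3(BJ)/def2-SVP, in electronic energy. The barrier, counted from the separated molecules, moves by 0.7 kcal/mol on the way from the gas phase into a conductor-like polarizable continuum model of toluene, at B3LYP-D3(BJ)/def2-SVP, in electronic energy: the two values count as about the same.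

Where does the step lead? The step has a -104.7 kcal/mol reaction energy in electronic energy between the minima at the two ends of the path at ωB97M-V/def2-TZVP//B3LYP-D3(BJ)/def2-SVP in the gas phase. It also has a -101.6 kcal/mol reaction energy in electronic energy between the minima at the two ends of the path at B3LYP-D3(BJ)/def2-SVP in the gas phase.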